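To be made in `C[N+:7]([C-:6](c1cc(F)cc(F)c1)[CH:1]=[CH2:9])=[CH2:2]>>C[N:7]1[C:6](c2cc(F)cc(F)c2)=[CH:1][CH2:9][CH2:2]1`: the bond C2-C9, with no bond to break outright. The starting molecule is an open chain, with C2, N7, C6, C1 and C9 in a row, and it carries a formal plus on N7 and a formal minus on C6. C2 is a methylene end, double-bonded to N7, and N7 carries a methyl group. C6 carries a phenyl ring with a fluorine at each of its two meta positions. C6 also carries the vinyl group made up of C1 and C9, and C9 is a terminal methylene. The two methylene ends of the chain meet as C2-C9 forms. In the same step N7-C2 drops to a single bond, C1-C9 drops to a single bond, and C6-C1 rises to a double bond. The product is a neutral molecule with no formal charges. What is new in it is a five-membered ring containing the nitrogen atom, with one double bond in the ring. C1 now bears one hydrogen, and C2 and C9 are both ring methylenes.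

Of this reaction's class 39 reactions are computed by us and summarised on a card (the numbers of one class's reactions, counted together); each is, as drawn, a 1,5-electrocyclisation of a C-vinyl azomethine ylide; all of them start from an N-methyl azomethine ylide with a CH2 end and with a vinyl group and a second group on its other carbon. Energies are electronic energies at ωB97M-V/def2-TZVP//B3LYP-D3(BJ)/def2-SVP in the gas phase; a barrier counts from the minimum at the reactant end of the path. The card's barriers: median 7.2 kcal/mol; eight in ten from 6.1 kcal/mol to 8.2 kcal/mol. The card's test on itself: each member is left out in turn and given the median of the others; the mean absolute error is 0.7 kcal/mol, and 97% of the estimates lie within two kcal/mol. For this reaction the estimate, the median of the other members, is 7.2 kcal/mol. The calculation on this reaction itself puts the barrier at 7.2 kcal/mol. Against the card's middle eight tenths this barrier lies inside the span. The estimate meets the calculated barrier to the tenth; the card's mean error is 0.7 kcal/mol. At the saddle point, in eight of ten of the card's reactions C2-C9 measures between 2.44 Å and 2.48 Å; the card's estimate is 2.45 Å, the calculated length 2.45 Å.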